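We begin at the board with what the forecaster could see: the drawn structures and the bonds that change. It had no number from the calculation, neither a barrier nor a length. Let us write the step out in full: `O=C(NCCC(C)(C)C)Nc1cc(NC(=O)N(C)[c:1]2[cH:2][c:9](N)ncn2)c(C)cc1F.[CH3:4]>>N1=CN=[C:9]([C@@H:2]([C:1]1N(C)C(=O)Nc1c(C)cc(c(NC(NCCC(C)(C)C)=O)c1)F)[CH3:4])N`

As drawn, the step is an addition of a small carbon radical to a carbon of a six-membered aromatic ring.

We read the drawing slowly. C2 is the ring carbon that carries hydrogen. It stands between C1, which bears the urea nitrogen, and C9, which bears the amino group. The methyl radical brings C4. The bond C2-C4 forms, and C1-C2 and C2-C9 each drop to a single bond in the product as drawn.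

Now we follow the forecaster. The forecaster reasoned from methyl addition to benzene and expected a barrier slightly below that case. It reasoned that a pyrimidine ring should cost less to disrupt than benzene. The forecaster thought that the urea nitrogen and the neighbouring ring nitrogen should help the radical at C1. That help should lower the barrier. The forecaster judged that polar help from the methyl radical would be small. The forecaster argued that long-range attraction between the methyl radical and this large molecule should lower the energy as well. For the geometry, the forecaster expected an early transition state with a long forming bond C2-C4. The forecaster pictured that bond as typical of methyl additions to aromatic carbons with a moderate release of energy.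

We turn to the energies: barriers start from the separate molecules, in gas-phase electronic energy. Both energies and geometries come from the neural network potential OrbMol v2.

For the step as a whole, the calculation gives a -19.5 kcal/mol reaction energy, between the separate, relaxed molecules of the two sides. What is the height of the saddle point? The climb comes out as a 6.5 kcal/mol barrier. The blind forecast of 8.0 kcal/mol for the barrier came out 1.5 kcal/mol too high. The path was traced from one starting conformer.

Now the lengths, with the two ring bonds at C2 in view. We begin with C1-C2 of length 1.38 Å at the start of the path and C2-C9 measuring 1.40 Å at the reactant end. Next come C1-C2 measuring 1.50 Å at the path's product end, C2-C9 measuring 1.51 Å at the path's end and C2-C4 measuring 1.54 Å at the product end. With those on the board, we can write the middle picture beside them. The computed saddle point shows C1-C2 at 1.41 Å at the saddle point, C2-C9 measuring 1.42 Å at the saddle point and C2-C4 measuring 2.20 Å in the transition state. The guess of 2.27 Å for C2-C4 turned out 0.07 Å too long. The potential was trained to match ωB97M-V with def2-TZVPD. To agree with DFT on similar steps, the energy of the separated reactants was raised by four tenths of a kcal/mol.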